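The question is how the reaction `c1csc([C:3]#[N+:8][O-:9])c1.CCO[C:4]#[CH:1]>>CCO[c:4]1[o:9][n:8][c:3](-c2cccs2)[cH:1]1` proceeds, bond by bond, along its path.

The ring of atoms in which the bonds change has five members: C3, N8, O9, C4 and C1. In `c1csc([C:3]#[N+:8][O-:9])c1`, C3 carries the thiophene ring and is triple-bonded to N8, which bears a formal positive charge, and O9 on N8 bears a formal negative charge. C3 and O9 are thus the two ends of the chain of three atoms C3, N8, O9. In `CCO[C:4]#[CH:1]`, C4 carries the ethoxy group and is triple-bonded to C1, the carbon that bears the hydrogen. C4 and C1 are the two ends of the alkyne. Two bonds form, C3-C1 and O9-C4, and they close the ring of `CCO[c:4]1[o:9][n:8][c:3](-c2cccs2)[cH:1]1`. C1 is the alkyne end that joins C3, and C4 is the end that joins O9. In the drawn ring, the ethoxy group stands on C4, the thiophene ring stands on C3, and the hydrogen stands on C1. The atom pairs C3 and N8, N8 and O9, and C1 and C4 remain bonded as neighbours in that ring.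

The step drawn here, read from left to right, is a 1,3-dipolar cycloaddition of a nitrile oxide to an alkyne.

Three things are open from these structures: where the transition state lies, how high it stands, and how the two new bonds share the change. For the energies, unless something else is named, barriers are counted from the complex of the two partners and given in electronic energy, in the gas phase, at B3LYP-D3(BJ)/def2-SVP. Bond orders are Wiberg bond orders in the IAO basis and charges are IAO charges.

Where on the path does the transition state lie? The transition state lies at 17% of the stretch of the path in which the bonds change. The atoms to look at are C3 and C1, and O9 and C4: once 17% of the stretch of the path in which the bonds change lies behind, the electronic energy at B3LYP-D3(BJ)/def2-SVP in the gas phase has come to 14.6 kcal/mol above the complex of the two partners; C3-C1 measures 2.16 Å (bond order 0.27), O9-C4 measures 2.68 Å (0.12).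

How high is the climb to the transition state? The calculation gives a barrier that comes to 14.6 kcal/mol in electronic energy above the complex of the two partners at B3LYP-D3(BJ)/def2-SVP in the gas phase. Beside it stands a barrier that comes to 17.9 kcal/mol in electronic energy above the complex of the two partners at ωB97M-V/def2-TZVP//B3LYP-D3(BJ)/def2-SVP in the gas phase.

How far have the two forming bonds come at the transition state? At the transition state the two forming bonds stand, on average, at 17% of their change in bond order; under 40% counts as early and over 60% as late, so it is early; the per cent of the stretch measures something else, the place on the way.

And do C3-C1 and O9-C4 change together or one after the other? Along the path C3-C1 changes before O9-C4. In figures, C3-C1 has made half of its change by 33% of the stretch of the path in which the bonds change; O9-C4 has made half of its change by 64% of that stretch. The path runs in one stage.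

The same atoms C3, C1, O9 and C4 come up once again: once 76% of the stretch of the path in which the bonds change lies behind, the electronic energy at B3LYP-D3(BJ)/def2-SVP in the gas phase has come to 40.4 kcal/mol below the complex of the two partners; C3-C1 measures 1.49 Å (bond order 1.08), O9-C4 measures 1.87 Å (0.71). From the point at 76% of that stretch the energy has 42.3 kcal/mol yet to fall to the minimum at the product end of the path. For the whole step the calculation finds a reaction energy that comes to -82.7 kcal/mol in electronic energy between the minima at the two ends of the path at B3LYP-D3(BJ)/def2-SVP in the gas phase.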